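In the diene `C/[CH:8]=[CH:6]/[CH2:3][CH2:4]/[CH:5]=[CH:1]/c1cccc(Cl)c1` each end of the reacting chain bears one group: a methyl group sits on C8, and a chlorophenyl ring, with its chlorine meta to the chain, sits on C1. C8-C6 and C5-C1 are drawn as trans double bonds. Between them lie two methylene carbons, C3 and C4, joined by the single bond C3-C4. The six carbons C8, C6, C3, C4, C5 and C1 are the ones that take part.

The Cope rearrangement of this diene is drawn as `C/[CH:8]=[CH:6]/[CH2:3][CH2:4]/[CH:5]=[CH:1]/c1cccc(Cl)c1>>C[C@H:8]([CH:6]=[CH2:3])[C@H:1](c1cccc(Cl)c1)[CH:5]=[CH2:4]`. C8-C1 forms and C3-C4 breaks. C6-C3 rises to a double bond and C4-C5 rises to a double bond; C8-C6 drops to a single bond and C5-C1 drops to a single bond. Both paths make and break these same bonds, and they go by two names, chair and boat. At each transition state the reacting atoms form a ring of six atoms. On the chair path these atoms lie roughly as in the chair form of cyclohexane, and on the boat path roughly as in its boat form. The chair path ends in `[CH2:3]=[CH:6][C@@H:8](C)[C@@H:1]([CH:5]=[CH2:4])c1cccc(Cl)c1` and the boat path in `[CH2:3]=[CH:6][C@H:8](C)[C@@H:1]([CH:5]=[CH2:4])c1cccc(Cl)c1`, two stereoisomers that differ, as drawn, in the configuration at C8 relative to C1.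

The drawings leave open how the two saddle points compare in energy. A forecaster worked on that question from the structures alone. The forecaster reasoned that the chair would benefit from staggering along the forming and breaking bonds and from keeping the two three-carbon halves apart. It argued that the boat would suffer from eclipsing of the hydrogens on C3 and C4 and from the two halves lying over one another. The forecaster thought that the methyl group and the aryl ring would add only a moderate extra penalty in the boat, and it reasoned that neither group would reverse the ordering. The forecaster judged that the aryl ring would conjugate with C1 in either geometry and would do little to discriminate. The forecaster expected that the chair path would have the lower barrier. The forecaster expected that the gap would be the intrinsic margin of an unconstrained open-chain rearrangement enlarged by the two end groups.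

Unless something else is named, an energy here is an electronic energy at ωB97M-V/def2-TZVP on geometries from B3LYP-D3(BJ)/def2-SVP in the gas phase and a barrier is counted from the reactant at its lowest located minimum. For the order of the two paths, the blind forecast that the chair path would have the lower barrier holds: the barrier in electronic energy above the reactant at its lowest located minimum at ωB97M-V/def2-TZVP//B3LYP-D3(BJ)/def2-SVP in the gas phase on the chair path, 39.1 kcal/mol, is lower than that on the boat path, 47.3 kcal/mol. The blind forecast of 6.0 kcal/mol for the gap by which the chair path would lie below the other, both barriers taken in electronic energy above the reactant at its lowest located minimum at ωB97M-V/def2-TZVP//B3LYP-D3(BJ)/def2-SVP in the gas phase, came out 2.2 kcal/mol too small.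

In the calculation, the barrier in electronic energy above the reactant at its lowest located minimum at ωB97M-V/def2-TZVP//B3LYP-D3(BJ)/def2-SVP in the gas phase of the boat path lies 8.2 kcal/mol above that of the chair path. The chair path is favoured over the boat path, of the paths computed. For comparison, the barrier in electronic energy above the reactant at its lowest located minimum at B3LYP-D3(BJ)/def2-SVP in the gas phase on the boat path, 39.2 kcal/mol, is higher than that on the chair path, 33.6 kcal/mol. At the other end of each path lies its product, and the reaction energy in electronic energy between the reactant and the product, each at its lowest located minimum at ωB97M-V/def2-TZVP//B3LYP-D3(BJ)/def2-SVP in the gas phase on the chair path, 4.9 kcal/mol, and that on the boat path, 4.7 kcal/mol, are about the same.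

The discussion now moves from energies to the structures of the two saddle points. Bond orders are Wiberg bond orders in the IAO basis, at B3LYP-D3(BJ)/def2-SVP. The transition state is central in both paths, and the mean share of their change in bond order that the two forming and breaking bonds have made at the chair transition state, 55%, and that at the boat transition state, 54%, are about the same. The division of that change between the bonds is a separate question: the synchronicity at the chair transition state, 0.82, is larger than that at the boat transition state, 0.66.

Distances come next. In the optimised chair structure, C8-C1 at the chair transition state, 2.16 Å, is shorter than C3-C4, 2.25 Å. In the optimised boat structure, C3-C4 at the boat transition state, 2.43 Å, is longer than C8-C1, 2.34 Å, and on that path at the boat transition state, C3-C4 is further along than C8-C1. Across the two structures, C8-C1 at the boat transition state, 2.34 Å, is longer than that bond at the chair transition state, 2.16 Å, and C3-C4 at the chair transition state, 2.25 Å, is shorter than that bond at the boat transition state, 2.43 Å.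

Does the C8-C1 distance at the transition state go along with the barrier in this pair?

In this pair the lower barrier in electronic energy above the reactant at its lowest located minimum at ωB97M-V/def2-TZVP//B3LYP-D3(BJ)/def2-SVP in the gas phase goes with the shorter C8-C1 distance at the transition state.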